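Question: when `C=[N+]([O-])c1ccccc1` adds to `C=C(C)C`, which bonds form on each of the two possible paths, and how high is each barrier?

Answer: start with the groups on the reacting atoms. In `c1ccc([N+:4](=[CH2:2])[O-:1])cc1` the phenyl group sits on N4, which carries the formal positive charge. N4 is double-bonded to C2, a bare methylene end, and singly bonded to O1, which carries the formal negative charge and has no other substituent. In `C[C:3](C)=[CH2:5]` C3 bears two methyl groups and C5 is a methylene end, and a double bond joins the two.

Two bonds must form, one at each end of the three-atom unit of C2, N4 and O1, and the alkene can join that unit in two ways. The path named substituted carbon at carbon is drawn `c1ccc([N+:4](=[CH2:2])[O-:1])cc1.C[C:3](C)=[CH2:5]>>C[C:3]1(C)[CH2:2][N:4](c2ccccc2)[O:1][CH2:5]1`: C2-C3 forms and O1-C5 forms. The path named substituted carbon at oxygen is drawn `c1ccc([N+:4](=[CH2:2])[O-:1])cc1.C[C:3](C)=[CH2:5]>>C[C:3]1(C)[O:1][N:4](c2ccccc2)[CH2:2][CH2:5]1`: C2-C5 forms and O1-C3 forms. On both paths C2-N4 drops to a single bond, and the alkene bond between C3 and C5 drops to a single bond. Both products are five-membered rings with the phenyl group on N4.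

The forecaster reasoned that C3 and its two methyl groups would prefer the unsubstituted O1 to C2 beside the phenyl-bearing N4. The forecaster argued that the methyl groups would polarize the alkene and that C5 would then be the nucleophilic end. The forecaster thought that C5 would seek C2 as the electrophilic end of the unit and that O1 would be left for C3. The forecaster expected that the substituted carbon at oxygen path would have the lower barrier and that the two effects reinforcing each other would give a clear gap.

Energies are given in electronic energy at ωB97M-V/def2-TZVP//B3LYP-D3(BJ)/def2-SVP in the gas phase and a barrier is counted from the separated molecules, unless something else is named. The blind forecast that the substituted carbon at oxygen path would have the lower barrier holds: the barrier in electronic energy above the separated molecules at ωB97M-V/def2-TZVP//B3LYP-D3(BJ)/def2-SVP in the gas phase on the substituted carbon at oxygen path, 9.3 kcal/mol, is lower than that on the substituted carbon at carbon path, 13.3 kcal/mol. As for the size of the gap, the blind forecast of 3.5 kcal/mol for the gap by which the substituted carbon at oxygen path would lie below the other, both barriers taken in electronic energy above the separated molecules at ωB97M-V/def2-TZVP//B3LYP-D3(BJ)/def2-SVP in the gas phase, came out 0.5 kcal/mol too small, which counts as a hit.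

Now follow each path to its saddle point. The bond orders are of Wiberg's kind, in the IAO basis and the charges are IAO charges, at B3LYP-D3(BJ)/def2-SVP. On the bonds that join C3 to C2 and C5 to O1, C2-C3 has made 39% of its change in bond order at the transition state of the substituted carbon at carbon path, and O1-C5 has made 34% of its change in bond order. On the bonds that join C5 to C2 and C3 to O1, C2-C5 has made 37% of its change in bond order at the transition state of the substituted carbon at oxygen path, and O1-C3 has made 27% of its change in bond order. On where the two saddle points stand, the transition state is early in both paths.

Set side by side, the barrier in electronic energy above the separated molecules at ωB97M-V/def2-TZVP//B3LYP-D3(BJ)/def2-SVP in the gas phase of the substituted carbon at carbon path lies 4.0 kcal/mol above that of the substituted carbon at oxygen path. The substituted carbon at oxygen path is favoured over the substituted carbon at carbon path, of the paths computed. The same structures carry a second pair of barriers: the barrier in electronic energy above the separated molecules at B3LYP-D3(BJ)/def2-SVP in the gas phase on the substituted carbon at oxygen path, 3.3 kcal/mol, is lower than that on the substituted carbon at carbon path, 7.3 kcal/mol. For the products, the reaction energy in electronic energy between the separate, relaxed molecules of the two sides at ωB97M-V/def2-TZVP//B3LYP-D3(BJ)/def2-SVP in the gas phase on the substituted carbon at oxygen path, -41.0 kcal/mol, is lower than that on the substituted carbon at carbon path, -36.3 kcal/mol.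

What do the charges at the two saddle points show? At the carbon end of the three-atom unit, the charge on C2 at the transition state of the substituted carbon at oxygen path, -0.18 e, and that at the transition state of the substituted carbon at carbon path, -0.19 e, are about the same. At its oxygen end, the charge on O1 at the transition state of the substituted carbon at carbon path, -0.44 e, is more positive than that at the transition state of the substituted carbon at oxygen path, -0.49 e. The alkene carbons of one orientation show C3 with a charge of 0.10 e at the transition state of the substituted carbon at oxygen path and C5 with a charge of -0.32 e. Those of the other orientation show C3 with a charge of 0.00 e at the transition state of the substituted carbon at carbon path and C5 with a charge of -0.23 e.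

Does the charge on O1 at the transition state go along with the barrier?

In this pair the lower barrier in electronic energy above the separated molecules at ωB97M-V/def2-TZVP//B3LYP-D3(BJ)/def2-SVP in the gas phase goes with the more negative charge on O1 at the transition state.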